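The forecaster could see the drawn structures, the bonds that change, the level and the medium, but it could see no number of the calculation. The reaction as drawn is `C[C:1](C)=[S+:4][O-:3].C[C:7]#[C:6]c1cccc(Cl)c1>>C[C:1]1(C)[S:4][O:3][C:7](C)=[C:6]1c1cccc(Cl)c1`. The step drawn here, read from left to right, is a 1,3-dipolar cycloaddition of a sulfine (a thiocarbonyl oxide) to an alkyne. Partner A is `C[C:1](C)=[S+:4][O-:3]`, which bears C1, O3 and S4, and partner B is `C[C:7]#[C:6]c1cccc(Cl)c1`, which bears C6 and C7. In partner A, C1 carries two methyl groups and a double bond to S4, and S4 carries O3 by a single bond, with a formal positive charge on S4 and a formal negative charge on O3. In partner B, a triple bond joins C6 and C7; C6 bears the chlorophenyl ring and C7 bears a methyl group. Two bonds form, C1-C6 and O3-C7. C1-S4 drops to a single bond. In the drawn product C6 and C7 are joined by a double bond, and the ring holds five atoms: C1, S4, O3, C7 and C6.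

The forecaster pictured partner A as a three-atom dipole with C1 and O3 as its ends. It reasoned that charge developing on the alkyne would be better accommodated at C6 beside the aryl ring than at C7. The forecaster argued that O3 should reach C7 first and leave C6 with partial benzylic character. The forecaster thought that the two methyl groups on C1 would keep C1-C6 the longer of the two new bonds at the saddle point. The forecaster judged the alkyne to be unactivated and partner A to be weakly polarised toward either end. It expected no strong donor-acceptor match to lower the barrier. The forecaster reasoned that the loss of alkyne pi bonding and the bending of the linear alkyne would add cost. The forecaster judged additions of this kind to simple alkynes to be sluggish, and it inferred a figure for the barrier from that. The forecaster pictured both bonds as partly formed at the saddle point, and it concluded that the transition state would be central.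

For the energies that come next, what follows is electronic energy at ωB97M-V/def2-TZVP on geometries from B3LYP-D3(BJ)/def2-SVP in the gas phase wherever nothing else is named, with each barrier counted from the complex of the two partners. The height of the climb is the first question. In the calculation, the barrier in electronic energy above the complex of the two partners in the gas phase, always with the saddle point and the minima on both sides as optimised at B3LYP-D3(BJ)/def2-SVP, comes to 24.1 kcal/mol at B3LYP-D3(BJ)/def2-SVP, 22.3 kcal/mol at B3LYP-D3(BJ)/6-31G(d), 28.9 kcal/mol at B3LYP-D3(BJ)/def2-TZVP, 26.2 kcal/mol at M06-2X/6-311+G(d,p) and 30.2 kcal/mol at ωB97M-V/def2-TZVP. The blind forecast of 25.0 kcal/mol for the barrier in electronic energy above the complex of the two partners at ωB97M-V/def2-TZVP//B3LYP-D3(BJ)/def2-SVP in the gas phase lies 5.2 kcal/mol under the calculated value. Across the whole step the calculation has a reaction energy of -39.3 kcal/mol in electronic energy between the minima at the two ends of the path at ωB97M-V/def2-TZVP//B3LYP-D3(BJ)/def2-SVP in the gas phase. The step was also placed in continuum media. Going from the gas phase to a conductor-like polarizable continuum model of toluene at B3LYP-D3(BJ)/def2-SVP, in electronic energy, raises the barrier, counted from the separated molecules, by 2.3 kcal/mol, and going from the gas phase to the SMD (solvation model based on density) continuum model of toluene at B3LYP-D3(BJ)/def2-SVP, in electronic energy, raises the barrier, counted from the separated molecules, by 3.3 kcal/mol. For the other medium, going from the gas phase to a conductor-like polarizable continuum model of acetonitrile at B3LYP-D3(BJ)/def2-SVP, in electronic energy, raises the barrier, counted from the separated molecules, by 4.3 kcal/mol, and going from the gas phase to the SMD (solvation model based on density) continuum model of acetonitrile at B3LYP-D3(BJ)/def2-SVP, in electronic energy, raises the barrier, counted from the separated molecules, by 4.6 kcal/mol.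

The frontier orbitals of the two partners are the next thing to read. Partner A has the HOMO of partner A at -6.4 eV at B3LYP-D3(BJ)/def2-SVP and the LUMO of partner A at -1.8 eV at B3LYP-D3(BJ)/def2-SVP. Partner B has the HOMO of partner B at -6.4 eV at B3LYP-D3(BJ)/def2-SVP and the LUMO of partner B at -1.1 eV at B3LYP-D3(BJ)/def2-SVP. These orbitals pair up across the partners in two ways, and the gap from the HOMO of partner A to the LUMO of partner B at B3LYP-D3(BJ)/def2-SVP, 5.2 eV, is larger than the gap from the HOMO of partner B to the LUMO of partner A at B3LYP-D3(BJ)/def2-SVP, 4.6 eV.

Next comes the geometry. Along the path the bonds change in one stage. On the carbon side of the new ring, the optimised structure has a C1-C6 distance of 2.39 Å at the transition state. The forecast of 2.50 Å for C1-C6 is 0.11 Å longer than the calculated value and counts as a hit. The path goes on to a C1-C6 distance of 1.53 Å at the product end of the path. On the oxygen side, the saddle point has an O3-C7 distance of 1.98 Å at the transition state. The forecast of 2.10 Å for O3-C7 is 0.12 Å longer than the calculated value and counts as a hit. The path arrives at an O3-C7 distance of 1.36 Å at the product end of the path.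

Bond orders give a second measure of the same saddle point, and bond orders are Wiberg bond orders in the IAO basis and charges are IAO charges, at B3LYP-D3(BJ)/def2-SVP. For the two bonds that form, the calculation shows a bond order of 0.27 for C1-C6 at the transition state and a bond order of 0.37 for O3-C7. Among the bonds present in the partners, it shows a bond order of 1.31 for C1-S4, a bond order of 2.33 for C6-C7 and a bond order of 1.10 for S4-O3. C1-C6 has made 28% of its change in bond order, and O3-C7 has made 35% of its change in bond order. On average the two forming bonds stand at 31% of their change in bond order. As to the position of the saddle point along the path, the blind forecast that the transition state would be central does not hold: this is an early transition state.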